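The ring of atoms in which the bonds change belongs to the saddle point of `c1ccc([CH:9]=[N+:4]=[N-:1])cc1.C/[CH:2]=[CH:3]/C=O>>C[C@H:2]1[C@H:9](c2ccccc2)[N:4]=[N:1][C@@H:3]1C=O`: there the reacting atoms C9, N4, N1, C3 and C2 form a ring of five atoms. The step drawn here, read from left to right, is a 1,3-dipolar cycloaddition of a diazo compound to an alkene.

The diazo compound `[N-:1]=[N+:4]=[CH:9]c1ccccc1` is phenyldiazomethane. Its chain of three atoms runs from C9 through N4 to N1. C9 carries one hydrogen and the phenyl group, and it is drawn with a double bond to N4. N4 bears a formal positive charge and is drawn with a second double bond, to N1. N1 is the terminal nitrogen; it bears a formal negative charge and carries no substituent. The alkene `C/[CH:2]=[CH:3]/C=O` is crotonaldehyde. Its double bond joins C2 and C3. C2 carries one hydrogen and the methyl group, C3 carries one hydrogen and the formyl group, and these two groups are drawn trans across the double bond.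

Two bonds form, both between the two molecules. C9-C2 joins the carbon that bears the phenyl group to the alkene carbon that bears the methyl group. N1-C3 joins the terminal nitrogen to the alkene carbon that bears the formyl group. C9-N4 drops to a single bond, and C2-C3 drops to a single bond. N1-N4 is drawn as a double bond in the diazo compound and in the product alike.

The product `C[C@@H:2]1[C@@H:3](C=O)[N:1]=[N:4][C@H:9]1c1ccccc1` holds a new five-membered ring of three carbons and two nitrogens, uncharged as drawn. In it C9 bears the phenyl group, C2 the methyl group and C3 the formyl group, each with one hydrogen, and all three carbons are drawn with a defined configuration.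

B3LYP-D3(BJ)/def2-SVP for energies, geometries and harmonic frequencies alike, ideal gases at 298.15 K and 1 atm each; in this class two molecules meet at the saddle point, and barriers count from the separated molecules. Added here are the changes in zero-point energy and thermal enthalpy and the entropy term, which is minus the temperature times the change in entropy. The barrier goes from 6.7 kcal/mol in electronic energy to 21.7 kcal/mol in free energy: by +15.0 kcal/mol. By itself the entropy term is +14.0 kcal/mol: two molecules that moved freely are one unit at the saddle point, and that motion is now vibration. Over 641 counted reactions of the class: a median of +14.4 kcal/mol, +13.4 kcal/mol to +15.5 kcal/mol for four in five; here it lies inside that range. For a further reaction of the class: its electronic barrier plus 14.4 kcal/mol, margin 1.1 kcal/mol: enough in at least four of five counted reactions. 6.7 kcal/mol plus 14.4 kcal/mol makes 21.1 kcal/mol; computed: 21.7 kcal/mol; the gap, 0.6 kcal/mol, lies inside the margin.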